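In `COC(=O)[C@H:3]1[CH2:5][C:7](=O)[N:8]1C>>COC(=O)[CH:3]=[CH2:5].C[N:8]=[C:7]=O` C5-C7 and C3-N8 have to break, and C5-C3 and N8-C7 each rise to a double bond. Both double bonds are drawn between atoms that are already bonded in the reactant.

What does the reactant look like? `COC(=O)[C@H:3]1[CH2:5][C:7](=O)[N:8]1C` is a four-membered ring, a lactam, with the atoms C3, C5, C7 and N8 in that order around it and N8 bonded back to C3. C3 carries one hydrogen and the methyl ester group, and it is the stereocentre. C5 is a methylene group with two hydrogens. C7 is the carbonyl carbon of the amide, and N8 carries a methyl group.

Which fragments does the cut leave? C5-C7 and C3-N8 are opposite edges of the ring. Cutting both leaves two fragments of two ring atoms each, C3 with C5 and C7 with N8. One fragment is `[CH2:5]=[CH:3]C(=O)OC`, methyl acrylate, with the ester group still on C3 and with C5 as its methylene end. The other is `C[N:8]=[C:7]=O`, methyl isocyanate, in which C7 keeps its oxygen and N8 keeps its methyl group. C7 ends with double bonds to oxygen and to N8.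

Does any hydrogen move? None does: each hydrogen stays on the atom that carries it in the reactant. Of the four ring bonds, two are lost and the remaining two become the double bonds of the products. None of the bonds in the ester group stands among those that change.

What becomes of the stereocentre? It is gone, as C3 is a double-bond carbon in `C=CC(=O)OC`. All three structures are drawn with no formal charges.

What shape does the path pass through? At the saddle point the ester carbonyl group is s-cis to the forming C5-C3 double bond.

How high is that saddle point above the ring?

No structure was relaxed in a solvent: each number there rests on single points at the gas-phase geometries and is set against the gas phase; energies are electronic, at B3LYP-D3(BJ)/def2-SVP, the barrier counted from the minimum at the reactant end of the path; 0.5 kcal/mol or less counts as about the same.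

The calculation finds a barrier of 55.8 kcal/mol in the gas phase for this cleavage.

In acetonitrile the conductor-like model raises the barrier by 1.4 kcal/mol and SMD raises it by 1.2 kcal/mol.

In toluene the conductor-like model raises the barrier by 0.8 kcal/mol and SMD raises it by 0.9 kcal/mol.

Acetonitrile leaves the barrier 0.6 kcal/mol above where toluene leaves it, both in the conductor-like model.

By charge is meant the IAO charge.

The labelled atoms are C3, C5, C7 and N8 as drawn; at them C5-C7 and C3-N8 break, and C5-C3 and N8-C7 each rise to a double bond.

The labelled atoms bear 0.25 e more charge, whatever its sign, at the transition state than at the reactant end of the path.

Take 100 steps computed alike whose labelled atoms bear over 0.10 e more charge, signs aside, at the transition state: acetonitrile in the conductor-like model lowers the barrier in 64 of them, leaves it about the same in 20 and raises it in 16; this step is among the 16 with the higher barrier; in SMD acetonitrile raises this step's barrier.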